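Look at the reactant as drawn, `COC[C@@H:7]1C[CH:8]=[CH:5][CH:1]=[CH:3]1`. You have a six-membered ring. C7 is the saturated ring carbon that carries H7 and a methoxymethyl group. On one side C7 is bonded to C3, and from there the chain of unsaturated carbons runs C3, C1, C5, C8. On the other side a ring methylene joins C7 to C8. Now look at the product, `COC[C:7]1=[CH:3][CH:1]=[CH:5][CH2:8]C1`. What has moved? H7 has. The bond H7-C7 breaks and the bond H7-C8 forms. The double bonds shift along: C7-C3 rises to a double bond, C3-C1 drops to a single bond, C1-C5 rises to a double bond, C5-C8 drops to a single bond. The methoxymethyl group stays on C7, which is an alkene carbon in the product.

What would you expect from the structures alone? A forecaster who saw no number of the calculation reasoned that this is a hydrogen shift across a cyclic diene with six electrons moving in a ring. It expected one transition state and a path in one stage, with the two bonds to H7 changing together. The forecaster pictured H7 roughly midway between C7 and C8 at the top, so the transition state should be central. The forecaster thought that the methoxymethyl group does not conjugate with the carbons that change and should leave the barrier almost where the unsubstituted ring would have it. It reasoned that a ring of this size keeps the ends of the diene apart, so the shift should cost more than in a five-membered ring.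

Now walk along the path. Two conventions come before any value. For the energies, the level is B3LYP-D3(BJ)/def2-SVP in the gas phase and the energies are given in electronic energy, unless something else is named; a barrier is counted from the minimum at the reactant end of the path. For the bonds, by bond order is meant the Wiberg bond order in the IAO basis, by charge the IAO charge.

Where does H7 stand on the reactant side of the path? Keep your eye on its two distances: at 22% of the stretch of the path in which the bonds change the electronic energy at B3LYP-D3(BJ)/def2-SVP in the gas phase is 26.9 kcal/mol above the minimum at the reactant end of the path, with H7-C8 at 1.84 Å (bond order 0.10), H7-C7 at 1.19 Å (0.77).

How high is the top? The path reaches a barrier in electronic energy above the minimum at the reactant end of the path at B3LYP-D3(BJ)/def2-SVP in the gas phase that comes to 41.4 kcal/mol. Beside it, on the same geometry, stands a barrier in electronic energy above the minimum at the reactant end of the path at ωB97M-V/def2-TZVP//B3LYP-D3(BJ)/def2-SVP in the gas phase that comes to 43.5 kcal/mol. On the height, the blind forecast of 36.0 kcal/mol for the barrier in electronic energy above the minimum at the reactant end of the path at B3LYP-D3(BJ)/def2-SVP in the gas phase was 5.4 kcal/mol too low.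

And where on the path is that top? The blind forecast that the transition state would be central holds: judged by how far the bond changes have come, the transition state is central.

Do the two bonds to H7 wait for each other? The forecast that the two bonds would change together along the path holds: along the path H7-C7 and H7-C8 change together.

Is there any pause along the way? The forecast that the path would run in one stage holds: along the path the bonds change in one stage.

Finally go close to the product end and ask again where H7 stands between its two carbons: at 92% of the stretch of the path in which the bonds change the electronic energy at B3LYP-D3(BJ)/def2-SVP in the gas phase is 19.1 kcal/mol above the minimum at the reactant end of the path, with H7-C8 at 1.14 Å (bond order 0.85), H7-C7 at 1.99 Å (0.05).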